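B: Taking `CC(C)(C)/[CH:6]=[CH:8]/[CH2:2][SiH3:9]>>CC(C)(C)[C@H:6]([CH:8]=[CH2:2])[SiH3:9]`, what does it cost Si9 to pass from C2 to C6?

A: As drawn, from left to right, this step is a 1,3-silyl shift of an allylsilane.

B: Then read the drawing with me. What is attached to what on the left?

A: Si9 sits on the methylene carbon C2. C2 is joined to C8, and C8 carries the double bond to C6. C6 holds the tert-butyl group, while C2 holds hydrogens and the silyl group. On the right, C6 holds Si9, the tert-butyl group and C8, and C2 has become a methylene end.

B: Which bonds have to change?

A: Si9-C2 breaks and Si9-C6 forms. C2-C8 rises to a double bond, and C8-C6 drops to a single bond.

B: Three questions, then. Does anything stand between the two ends of the path, how far has each silicon-carbon bond come at the saddle point, and where does the step finish?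

A: In the calculation, along the path the bonds change in one stage.

B: How long are the two silicon-carbon bonds at the saddle point?

A: The optimised structure has Si9-C6 at 2.32 Å and Si9-C2 at 2.30 Å at the transition state. The two ends of the path supply the reference, with Si9-C2 at 1.90 Å at the reactant end of the path and Si9-C6 at 1.92 Å at the product end of the path.

B: Do those lengths tell how far each bond has come?

A: For that we turn to the electrons. Charges are IAO charges and bond orders are Wiberg bond orders in the IAO basis, at B3LYP-D3(BJ)/def2-SVP. The saddle point carries an Si9-C6 bond order of 0.28 at the transition state and an Si9-C2 bond order of 0.27. In terms of progress, Si9-C6 has made 29% of its change in bond order, and Si9-C2 has made 72% of its change in bond order. Si9-C2 is further along than Si9-C6 at the transition state.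

B: And where does the saddle point lie between reactant and product?

A: On average the two forming and breaking bonds stand at 51% of their change in bond order at the transition state, and the transition state is central.

B: Does the charge on Si9 change in transit, and what about C6, its destination?

A: Si9 carries a charge of 0.63 e on Si9 at the reactant end of the path and a charge of 0.74 e on Si9 at the transition state. C6 carries a charge of -0.14 e on C6 at the reactant end of the path and a charge of -0.27 e on C6 at the transition state.

B: Back to my opening question: how high is the climb?

A: The level is ωB97M-V/def2-TZVP//B3LYP-D3(BJ)/def2-SVP in the gas phase, the energies are given in electronic energy and a barrier is counted from the minimum at the reactant end of the path, unless something else is named. The calculation gives a barrier of 49.6 kcal/mol in electronic energy above the minimum at the reactant end of the path at ωB97M-V/def2-TZVP//B3LYP-D3(BJ)/def2-SVP in the gas phase.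

B: And where does the step end?

A: The step closes with a reaction energy of 3.9 kcal/mol in electronic energy between the minima at the two ends of the path at ωB97M-V/def2-TZVP//B3LYP-D3(BJ)/def2-SVP in the gas phase.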